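In the reaction as drawn, `C[C:8]([CH:3]=[CH2:5])=[CH2:2].C[C:7](c1ccccc1)=[S:1]>>C[C:8]1=[CH:3][CH2:5][C@@:7](C)(c2ccccc2)[S:1][CH2:2]1`, a methyl group and a phenyl group both sit on the thiocarbonyl carbon C7, and a methyl group sits on C8, the inner diene carbon next to the methylene end C2. The step drawn here, read from left to right, is a hetero-Diels-Alder reaction of a diene with a thiocarbonyl compound. The left side holds two molecules. The diene `[CH2:5]=[CH:3][C:8](=[CH2:2])C` is a chain of four carbons, C2, C8, C3 and C5, with double bonds between C2 and C8 and between C3 and C5; C3 carries one hydrogen, and C5 is the second methylene end. The thiocarbonyl compound `C[C:7](=[S:1])c1ccccc1` has its sulfur, S1, doubly bonded to C7. The right side holds one molecule, `C[C:8]1=[CH:3][CH2:5][C@@:7](C)(c2ccccc2)[S:1][CH2:2]1`, a six-membered ring of one sulfur and five carbons. C5-C7 forms, joining a methylene end of the diene to the thiocarbonyl carbon, and C2-S1 forms, joining the other methylene end to sulfur. C7-S1, C8-C2 and C5-C3 each drop to a single bond, and C3-C8 rises to a double bond. In the product, C7 is drawn with one defined configuration. The comparison is of electronic energies in the gas phase; both levels are run on one set of geometries, from B3LYP-D3(BJ)/def2-SVP; each reaction energy is taken between the separate, relaxed molecules of the two sides. This step's reaction energy is -35.1 kcal/mol at B3LYP-D3(BJ)/def2-SVP and -38.8 kcal/mol at ωB97M-V/def2-TZVP: the reaction energy shifts by -3.7 kcal/mol. For this class (160 counted steps), shifts run from -5.9 kcal/mol to -1.6 kcal/mol in eight cases of ten, with a median of -3.8 kcal/mol; this step, one of those counted, lies inside that span. With a further step of this class in hand, the class's rule gives that step's reaction energy at ωB97M-V/def2-TZVP as the one at B3LYP-D3(BJ)/def2-SVP less 3.8 kcal/mol, give or take 2.2 kcal/mol (how far that span reaches from its median); it is the shift's spread that the margin measures: how near either level comes to the true value is another matter; a margin of more than half the median (2.2 kcal/mol on 3.8 kcal/mol) leaves the sign of the shift settled in eight cases of ten and its size open between -5.9 kcal/mol and -1.6 kcal/mol: what carries over is which way, not how far. On this step: -35.1 kcal/mol less 3.8 kcal/mol gives -38.9 kcal/mol; the calculation at ωB97M-V/def2-TZVP has -38.8 kcal/mol; the two values lie 0.1 kcal/mol apart, inside the margin; if the 3.8 kcal/mol is left out, the gap comes to 3.7 kcal/mol.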